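`N[C:6]1(N)[NH:4][CH2:8][CH2:1]1`

Four atoms carry all the change in this step: C6, N4, C8 and C1, and at the saddle point these reacting atoms form a ring of four. The starting material `N[C:6]1(N)[CH2:1][CH2:8][NH:4]1` is an azetidine whose carbon C6 bears two amino groups besides the ring nitrogen N4. With labels it reads `N[C:6]1(N)[NH:4][CH2:8][CH2:1]1`. Going round, C6 is bonded to N4, N4 to C8, C8 to C1, and C1 back to C6.

For the molecule to fall apart into `[NH:4]=[C:6](N)N` and `[CH2:8]=[CH2:1]`, two opposite bonds have to go. C6-C1 breaks, and C8-N4 breaks. What remains between them changes character: C1-C8 rises to a double bond, giving ethene, and C6-N4 rises to a double bond, giving the imine end of guanidine. The two amino groups on C6 stay where they are throughout.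

As a bench chemist I read this as a four-membered ring splitting into two unsaturated halves, and I ask the practical questions. How high is the barrier for such a cleavage? How does the number depend on the level at which it is evaluated? Where does the product pair lie relative to the ring?

A word on conventions comes ahead of any value: energies are given in electronic energy at B3LYP-D3(BJ)/def2-SVP in the gas phase, unless something else is named, and a barrier is counted from the minimum at the reactant end of the path. The saddle point and the minima on both sides were optimised at B3LYP-D3(BJ)/def2-SVP, and every other level is a single point on those structures.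

For the barrier, with the saddle point and the minima on both sides kept as optimised at B3LYP-D3(BJ)/def2-SVP, the barrier in electronic energy above the minimum at the reactant end of the path in the gas phase comes to 49.4 kcal/mol at B3LYP-D3(BJ)/def2-SVP, 49.3 kcal/mol at B3LYP/def2-SVP, 53.7 kcal/mol at M06-2X/def2-TZVP and 53.5 kcal/mol at ωB97M-V/def2-TZVP.

Now the reaction energies. The geometry's own level yields a reaction energy of -4.0 kcal/mol in electronic energy between the minima at the two ends of the path at B3LYP-D3(BJ)/def2-SVP in the gas phase. Next in the list stands a reaction energy of -5.8 kcal/mol in electronic energy between the minima at the two ends of the path at B3LYP/def2-SVP//B3LYP-D3(BJ)/def2-SVP in the gas phase. The third level returns a reaction energy of -2.8 kcal/mol in electronic energy between the minima at the two ends of the path at M06-2X/def2-TZVP//B3LYP-D3(BJ)/def2-SVP in the gas phase. The fourth has a reaction energy of -1.7 kcal/mol in electronic energy between the minima at the two ends of the path at ωB97M-V/def2-TZVP//B3LYP-D3(BJ)/def2-SVP in the gas phase.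

That leaves the shifts of the barrier, taken in the same order of levels. Set against B3LYP-D3(BJ)/def2-SVP, B3LYP/def2-SVP//B3LYP-D3(BJ)/def2-SVP moves the barrier, counted from the minimum at the reactant end of the path, by 0.2 kcal/mol, which counts as about the same, both in electronic energy in the gas phase. Set against B3LYP-D3(BJ)/def2-SVP, M06-2X/def2-TZVP//B3LYP-D3(BJ)/def2-SVP raises the barrier, counted from the minimum at the reactant end of the path, by 4.3 kcal/mol, both in electronic energy in the gas phase. Set against B3LYP-D3(BJ)/def2-SVP, ωB97M-V/def2-TZVP//B3LYP-D3(BJ)/def2-SVP raises the barrier, counted from the minimum at the reactant end of the path, by 4.1 kcal/mol, both in electronic energy in the gas phase.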